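The first thought on seeing these structures goes to the five-membered ring: `COC(=O)c1ccc(-[n:5]2[n:4][c:7](C)[o:1][c:3]2=O)cc1>>COC(=O)c1ccc([N-:5][N+:4]#[C:7]C)cc1.O=[C:3]=[O:1]`. The step drawn here, read from left to right, is a loss of carbon dioxide from a 1,3,4-oxadiazol-2(3H)-one to a nitrile imine.

What can be read off before any number? The ring runs N5, N4, C7, O1, C3 and back to N5. The aryl group stands on N5 and carries a methyl ester in the para position, C7 bears a methyl group, and C3 is the carbonyl carbon. Two ring bonds break, C7-O1 and N5-C3, and C3 leaves with O1 and its carbonyl oxygen as carbon dioxide.

What, then, should this cost? The forecaster pictured a ring that would simply unzip into two fragments. The forecaster reasoned that the stability of carbon dioxide would push the ring apart. The other fragment would be a high-energy dipole with formal charges on N5 and N4, and the ring would give up its conjugation along O1-C3-N5. The aryl group on N5 should delocalise the negative charge of that dipole, and the methyl group on C7 should mildly stabilise that carbon. The forecaster judged that these aids would pay for only part of the cost.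

And what should the saddle point look like? The forecaster reasoned that C7-O1 would be the more stretched of the two bonds. It thought of C7-O1 as a plain ether-type bond whose rupture would create the triple bond to C7. N5-C3 should stretch less, since the forecaster thought the carbonyl and the nitrogen lone pair would reinforce it. The forecaster expected a central transition state, since it reasoned that the product side would be uphill and that both bonds would be substantially broken.

Each of these claims needs its own test. Start with the carbon-oxygen bond, where the optimised structures have a C7-O1 distance of 1.36 Å at the reactant end of the path and a C7-O1 distance of 2.27 Å at the transition state. The forecast of 2.05 Å for C7-O1 was 0.22 Å too short. The nitrogen-carbon bond comes next, with an N5-C3 distance of 1.39 Å at the reactant end of the path and an N5-C3 distance of 1.78 Å at the transition state. For this bond, the forecast of 1.78 Å for N5-C3 was exactly right, which counts as a hit.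

How high is the summit? Any answer needs a convention: unless something else is named, an energy here is a free energy (harmonic, 1 atm) at ωB97M-V/def2-TZVP on geometries from B3LYP-D3(BJ)/def2-SVP in the gas phase, and a barrier is counted from the minimum at the reactant end of the path. One level alone is a thin witness, so several are asked. The barrier in free energy (harmonic, 1 atm) above the minimum at the reactant end of the path in the gas phase, always with the saddle point and the minima on both sides as optimised at B3LYP-D3(BJ)/def2-SVP, comes to 47.8 kcal/mol at B3LYP-D3(BJ)/def2-SVP, 48.9 kcal/mol at B3LYP/6-31G(d), 45.3 kcal/mol at B3LYP-D3(BJ)/def2-TZVP, 52.7 kcal/mol at PBE0-D3(BJ)/def2-TZVP and 53.5 kcal/mol at ωB97M-V/def2-TZVP. The blind forecast of 37.0 kcal/mol for the barrier in free energy (harmonic, 1 atm) above the minimum at the reactant end of the path at ωB97M-V/def2-TZVP//B3LYP-D3(BJ)/def2-SVP in the gas phase was 16.5 kcal/mol too low.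

What about the far end of the path? The step carries a reaction energy in free energy (harmonic, 1 atm) between the minima at the two ends of the path at ωB97M-V/def2-TZVP//B3LYP-D3(BJ)/def2-SVP in the gas phase that comes to 33.9 kcal/mol.

How many stages lie between the two ends? The path runs in one stage. Where on that path does the saddle point stand? Answering this takes a measure of bonding: the bond orders are of Wiberg's kind, in the IAO basis and the charges are IAO charges, at B3LYP-D3(BJ)/def2-SVP. The two breaking bonds show a C7-O1 bond order of 0.16 at the transition state and an N5-C3 bond order of 0.52. The bonds that remain show a C7-N4 bond order of 2.23, a C3-O1 bond order of 1.61 and an N4-N5 bond order of 1.23. Counted as progress, C7-O1 has made 85% of its change in bond order, and N5-C3 has made 55% of its change in bond order. On average the two breaking bonds stand at 70% of their change in bond order, and the calculation adds a synchronicity of 0.78 at the transition state. The blind forecast that the transition state would be central does not hold: the transition state is late.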